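I begin with what the forecaster could see. It had the two reactants, `O[C-:1]=[NH2+:3]` and `C[CH:2](N)[N:7]=[C:5]=O`, and the product `C[CH:2](N)[C:5](=O)/[N:7]=[C:1](\O)[NH2:3]`. It had the list of bonds that change. It had no energy, no length and no bond order from any calculation.

I read the drawings myself. C1 carries a hydroxy group and N3. C2 carries a methyl group and an amino group and is bonded to N7 in the reactant. Between the drawings, C1-N7 forms. C2-C5 forms. C2-N7 breaks. Two molecules give one product.

Now the forecaster's reasoning. The forecaster pictured C1 as a good nucleophile, pushed by its two neighbouring heteroatoms. It reasoned that N7 should be the poorer site of attack on this partner. The forecaster thought that attack at N7 would build negative character on C5, and that this character would pull C2 across. It reasoned that the amino group on C2 should help the shifting carbon bear some positive charge. The forecaster argued that three bonds reorganising at once, with attack at the poorer site, should cost energy, so it expected a barrier well above that of an effortless addition. For the geometry, the forecaster assumed that the attack by C1 would trigger the shift. It expected C1-N7 to be mostly made at the transition state, somewhat beyond a single bond in length. It expected C2-N7 to be stretched but not broken. With one bond mostly made, one partly broken and one hardly made, the forecaster judged that the transition state would be central.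

I turn to the calculation, geometry before energy. The saddle point shows C1-N7 at 1.94 Å and C2-C5 at 2.05 Å and C2-N7 at 2.35 Å at the transition state. For what comes next I need one definition: the bond orders are of Wiberg's kind, in the IAO basis and the charges are IAO charges, at B3LYP-D3(BJ)/def2-SVP on the data set's geometries. At the saddle point the calculation gives a bond order of 0.46 for C1-N7 at the transition state, a bond order of 0.33 for C2-C5 and a bond order of 0.16 for C2-N7. On how far each has come: C1-N7 has made 27% of its change in bond order, and C2-N7 has made 84% of its change in bond order. For the third bond, C2-C5 has made 35% of its change in bond order. On the breaking bond against one forming bond: at the transition state, C2-N7 is further along than C1-N7. Against the other: at the transition state, C2-N7 is further along than C2-C5. The forecaster's guess that the attack by C1 would lead the shift does not hold. As an overall figure, on average the three forming and breaking bonds stand at 49% of their change in bond order at the transition state. The calculation also gives a synchronicity of 0.64 at the transition state.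

Now I need energies, and a convention for them: barriers are counted from the separate reactants, each as the data set optimised it on its own; unless something else is named they are given in electronic energy, in the gas phase, at B3LYP-D3/TZVP. The RGD1 data set gives the energies, at B3LYP-D3/TZVP; ours, on the set's geometries, are the bond orders and charges, at B3LYP-D3(BJ)/def2-SVP; the set assigned the saddle point to this reaction with a trained classifier, and it reports no path followed from it at a DFT level. The calculation gives a 43.0 kcal/mol barrier in electronic energy at B3LYP-D3/TZVP in the gas phase (above the separate reactants, each as the data set optimised it on its own). For the two sides it gives a reaction energy of -58.7 kcal/mol in electronic energy at B3LYP-D3/TZVP in the gas phase (between the molecules of the two sides, each as the data set optimised it on its own). For the way back it gives a 101.8 kcal/mol reverse barrier in electronic energy at B3LYP-D3/TZVP in the gas phase (above the product as the data set optimised it on its own).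

I go through the verdicts one by one. On the barrier: the blind forecast of 28.0 kcal/mol for the barrier in electronic energy at B3LYP-D3/TZVP in the gas phase (above the separate reactants, each as the data set optimised it on its own) was 15.0 kcal/mol too low. On the forming bond at C1: the blind forecast of 1.65 Å for C1-N7 at the transition state was 0.29 Å too short. On the breaking bond at C2: the forecast of 1.85 Å for C2-N7 was 0.50 Å too short. On the position of the saddle point: the blind forecast that the transition state would be central holds: the transition state is central.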